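At the reactant end of the path, before any bond has started to change, there are two separate ketenes, and the whole step reads `CCC=[C:4]=[O:1].CC(C)[C:7](C)=[C:9]=O>>CC/C=[C:4]1\[O:1][C:9](=O)[C@@:7]1(C)C(C)C`. The step drawn here, read from left to right, is a [2+2] cycloaddition of two ketenes to a 4-alkylidene beta-lactone (the diketene type).

Take the left-hand molecule as drawn. Its middle carbon is C4, which is double-bonded to the oxygen O1 on one side. On the other side it is double-bonded to a carbon that carries one hydrogen and an ethyl group. The right-hand molecule is also a ketene. Its middle carbon is C9, which holds an oxygen that bears no label and takes no part in the new ring bonds. Its outer carbon is C7, which carries a methyl group and an isopropyl group and has no hydrogen on it.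

Now read across the arrow. Two bonds form, each joining one ketene to the other. C7-C4 forms between the outer carbon of the right-hand ketene and the middle carbon of the left-hand one. C9-O1 forms between the middle carbon of the right-hand ketene and the oxygen of the left-hand one. Within the right-hand ketene, C7-C9 drops to a single bond. Within the left-hand ketene, C4-O1 drops to a single bond. Nothing comes apart in the drawing, and no hydrogen moves.

The product contains a four-membered ring. Going round it, one meets C4, O1, C9 and C7, and C7 is joined back to C4. O1 is now the ring oxygen. C9 keeps the double bond to its own oxygen and so becomes the carbonyl carbon of the lactone. C4 keeps its double bond to the carbon with the hydrogen and the ethyl group, and that double bond now stands outside the ring. C7 ends up with four carbon neighbours: C4, C9, the methyl carbon and the first carbon of the isopropyl group. The drawing fixes the configuration at C7 and the geometry of the double bond on C4. That is the full list of changes between the two ends of the path.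

Energies are electronic, at B3LYP-D3(BJ)/def2-SVP in the gas phase, counted from the complex of the two partners; how far a bond has come means the share made of its change in Wiberg bond order between the path's two ends. 20.9 kcal/mol up to the saddle point, -29.1 kcal/mol from end to end of the path. The saddle point has C7-C4 at 1.74 Å (bond order 0.62) and C9-O1 at 2.41 Å (bond order 0.12). At the saddle point the two forming bonds have come 38% of their way on the mean; its class, 251 steps computed alike, has a median of 33%, with eight of ten from 26% to 44%: this step lies inside that span. Halved at the median of their reaction energies, -30.8 kcal/mol, these steps show a median of 28% at the saddle points of the more downhill half and of 39% in the other half: in this class the bonds have come less far at the saddle points of the more downhill steps; this step is of the less downhill half. From class to class: of the 87 classes computed alike, the third whose median reaction energies are the most downhill (-107.9 kcal/mol to -31.5 kcal/mol) has its classes' saddle points at a median of 27%, the middle third 39%, the third at the uphill end (-9.5 kcal/mol to +39.7 kcal/mol) 51%; this step's class, at -30.8 kcal/mol, is of the middle third; for related steps textbooks know this direction, the more downhill the earlier the saddle point, as the Hammond postulate. In 97 of every 100 steps of this step's class the bond that stands in C7-C4's place is further along at the saddle point than the one in C9-O1's, in 0 the other way round; in 3 the two are level or no call can be made; in this step C7-C4 is the further along. On a next step of this step's class allow for 11 points to either side of the class's median: eight of ten or more of its steps lie within that; less far the more downhill that next step is.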